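In `CC(C)[C@@H:1]([CH:4]=[CH2:6])[N+:5](C)(C)[O-:7]>>CC(C)/[CH:1]=[CH:4]\[CH2:6][O:7][N:5](C)C` the bonds to account for are C6-O7, which forms, and C1-N5, which breaks. As drawn, from left to right, this step is a [2,3]-Meisenheimer rearrangement of an allylic amine oxide.

Read the structures from the left. C1 carries an isopropyl group, a hydrogen, the alkene carbon C4 and the nitrogen N5. N5 bears two methyl groups and O7, with a formal positive charge on N5 and a formal negative charge on O7. C4 is doubly bonded to the terminal methylene carbon C6. Nitrogen and oxygen remain bonded in the product, where both formal charges are gone and the chain runs from the isopropyl group through C1, C4 and C6 to O7 and on to N5. Along that chain the double bond has changed place: C4-C1 rises to a double bond, and C6-C4 drops to a single bond. C1, a stereocentre on the left, is an alkene carbon on the right.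

The saddle point linking the two structures and the minima on both sides were optimised at B3LYP-D3(BJ)/def2-SVP. The levels B3LYP-D3(BJ)/def2-TZVP and M06-2X/6-31G(d) enter as single points on those geometries. How high is the barrier at the level of the geometry? What does each of the other two levels do to that number? And what reaction energy does each level give?

In what follows, energies are given in electronic energy at B3LYP-D3(BJ)/def2-SVP in the gas phase and a barrier is counted from the reactant at its lowest located minimum, unless something else is named.

The level B3LYP-D3(BJ)/def2-TZVP keeps the functional of the optimisation and changes the basis set. Take that one first: with B3LYP-D3(BJ)/def2-SVP as the reference, B3LYP-D3(BJ)/def2-TZVP//B3LYP-D3(BJ)/def2-SVP moves the barrier, counted from the reactant at its lowest located minimum, by no more than 1.0 kcal/mol, in electronic energy in the gas phase: the two values count as about the same. The level M06-2X/6-31G(d) differs from the optimisation level in functional and basis set alike. For this second level, with B3LYP-D3(BJ)/def2-SVP as the reference, M06-2X/6-31G(d)//B3LYP-D3(BJ)/def2-SVP gives a barrier, counted from the reactant at its lowest located minimum, that is 11.1 kcal/mol higher, in electronic energy in the gas phase.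

Now the height of the saddle point itself. On the geometries optimised at B3LYP-D3(BJ)/def2-SVP, the saddle point's and those of the minima on both sides, the barrier in electronic energy above the reactant at its lowest located minimum in the gas phase comes to 15.0 kcal/mol at B3LYP-D3(BJ)/def2-SVP, 16.0 kcal/mol at B3LYP-D3(BJ)/def2-TZVP and 26.1 kcal/mol at M06-2X/6-31G(d).

From reactant to product, the calculation gives a -17.7 kcal/mol reaction energy in electronic energy between the reactant and the product, each at its lowest located minimum at B3LYP-D3(BJ)/def2-SVP in the gas phase. In the same order of levels, next comes a -15.1 kcal/mol reaction energy in electronic energy between the reactant and the product, each at its lowest located minimum at B3LYP-D3(BJ)/def2-TZVP//B3LYP-D3(BJ)/def2-SVP in the gas phase. The third entry is a -16.1 kcal/mol reaction energy in electronic energy between the reactant and the product, each at its lowest located minimum at M06-2X/6-31G(d)//B3LYP-D3(BJ)/def2-SVP in the gas phase. Outside that comparison, ωB97M-V/def2-TZVP, which benchmarks usually find more accurate, gives this step a barrier of 25.3 kcal/mol on the same geometries.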